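How far apart do the barriers of the step `[H]/N=[CH:2]\[CH:9]=[C:3](\N)[O:8]C>>[H]/N=[CH:2]\[O:8]C.N[C:3]#[CH:9]` lie in two kinds of calculation, does this step go with its class, and what allowance does a next step of that class need? In the reactant `[H]/N=[CH:2]\[CH:9]=[C:3](\N)[O:8]C`, C3 carries an amino group and the methoxy oxygen O8, its neighbour C9 carries one hydrogen, and C2, bonded to C9, is the carbon of an imine and carries one hydrogen of its own. C9 and C3 are joined by a double bond, and O8 bears a methyl group. A class here gathers steps in which the same bonds change; in this step a carbon-oxygen bond forms, a carbon-carbon bond breaks, a carbon-oxygen bond breaks and a carbon-carbon double bond becomes a triple bond; its fellow members are steps that start from one molecule, from a public data set, recomputed here. For the class it counts which bonds change and which of them share an atom, nothing else in the molecule; no member has more than 10 non-hydrogen atoms. The step splits the one molecule into two. Two bonds break: C9-C2, between the imine carbon and its neighbour, and C3-O8, between the carbon with the amino group and the methoxy oxygen. One bond forms: C2-O8, between the imine carbon and that same oxygen. At the saddle point the reacting atoms C2, C9, C3 and O8 form a ring of four atoms. New in `[H]/N=[CH:2]\[O:8]C` is C2-O8: C2 now bears the methoxy group in place of C9. New in `[CH:9]#[C:3]N` is the triple bond C3-C9, with the amino group on C3 and a hydrogen on C9. Both barriers are electronic energies in the gas phase, counted from the minimum at the reactant end of the path, on geometries from B3LYP-D3(BJ)/def2-SVP. +0.3 kcal/mol: by so much this step's barrier moves from B3LYP-D3(BJ)/def2-SVP, 88.2 kcal/mol, to ωB97M-V/def2-TZVP, 88.5 kcal/mol. In its class, 87 steps computed alike, the same change comes to +0.3 kcal/mol in the median and to between -4.0 kcal/mol and +4.1 kcal/mol in eight of ten: this step lies inside that span. In the median the class hardly moves, by +0.3 kcal/mol: what matters is the allowance; for a next step computed alike expect the barrier at ωB97M-V/def2-TZVP within 4.3 kcal/mol of its barrier at B3LYP-D3(BJ)/def2-SVP plus the class's median: the sum lay that near in eight of ten or more of the steps counted. This step's own barriers, 88.2 kcal/mol at B3LYP-D3(BJ)/def2-SVP and 88.5 kcal/mol at ωB97M-V/def2-TZVP, differ by 0.3 kcal/mol; adding the median gives 88.5 kcal/mol and leaves 0.0 kcal/mol: within the allowance. The 87 steps counted include this step.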